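`C=C(C)N(C)[N:7]=[C:4]=N.[CH4:8]`

Seeing methane next to `C=C(C)N(C)[N:7]=[C:4]=N`, the forecaster thought at once of a one-step addition in which a ring of four atoms would have to do all the work. The forecaster reasoned that nothing else is on hand to hand over the hydrogen, so the barrier should be high. The forecaster judged that the substituents would give some help. It reasoned that C4 should take up the methyl carbon readily, and that the amino nitrogen next to N7 should make N7 a better place for H8. The forecaster argued that methane would bring no help of its own, because its bond to hydrogen was thought to be strong and nonpolar. On the geometry, the forecaster expected C8-C4 to be partly made and expected C8-H8 to be visibly stretched. The forecaster concluded that the transition state should be central, since making and breaking would both be advanced and since it thought the reaction to be moderately exothermic.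

Now my own reading of the drawn structures, for later. The labelled reaction is `C=C(C)N(C)[N:7]=[C:4]=N.[CH4:8]>>[H]/N=[C:4](\[NH:7]N(C)C(=C)C)[CH3:8]`. Between reactants and product, C8-C4 forms, N7-H8 forms and C8-H8 breaks. N7-C4 is drawn double in the reactant and drops to a single bond in the product. The four reacting atoms C8, H8, N7 and C4 make up the ring at the saddle point, and the product side is one molecule, `[H]/N=C(/C)NN(C)C(=C)C`.

What the saddle point looks like comes next. The calculation gives lengths of 2.00 Å for C8-C4 and 1.33 Å for N7-H8 and 1.38 Å for C8-H8 at the transition state. A note on definitions, needed from here on: the bond orders are of Wiberg's kind, in the IAO basis and the charges are IAO charges, at B3LYP-D3(BJ)/def2-SVP on the data set's geometries. For the two new bonds, the bond order of C8-C4 at the transition state, 0.43, and that of N7-H8, 0.39, are about the same. The breaking bond shows a bond order of 0.38 for C8-H8 at the transition state, and the bond between the heavy atoms of the acceptor keeps a bond order of 1.39 for N7-C4. On how far each bond has changed: C8-C4 stands at 43% of its change in bond order, N7-H8 stands at 44% of its change in bond order, and C8-H8 stands at 61% of its change in bond order. Over the set, on average the three forming and breaking bonds stand at 49% of their change in bond order. The calculation also gives a synchronicity of 0.88 at the transition state. The charges in the ring are -0.59 e on C8 at the transition state, 0.26 e on H8 and -0.32 e on N7. The last ring atom carries 0.32 e on C4.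

Then the energies. Convention for these notes: energies are given in electronic energy at B3LYP-D3/TZVP in the gas phase, unless something else is named, and a barrier is counted from the separate reactants, each as the data set optimised it on its own. The RGD1 data set gives the energies, at B3LYP-D3/TZVP; ours, on the set's geometries, are the bond orders and charges, at B3LYP-D3(BJ)/def2-SVP; the set assigned the saddle point to this reaction with a trained classifier, and it reports no path followed from it at a DFT level. For the forward direction the calculation gives a barrier in electronic energy at B3LYP-D3/TZVP in the gas phase (above the separate reactants, each as the data set optimised it on its own) that comes to 72.4 kcal/mol. For the two sides it gives a -21.4 kcal/mol reaction energy in electronic energy at B3LYP-D3/TZVP in the gas phase (between the molecules of the two sides, each as the data set optimised it on its own). For the way back it gives a reverse barrier in electronic energy at B3LYP-D3/TZVP in the gas phase (above the product as the data set optimised it on its own) that comes to 93.8 kcal/mol.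

Item by item, against the forecast. On the height: the blind forecast of 68.0 kcal/mol for the barrier in electronic energy at B3LYP-D3/TZVP in the gas phase (above the separate reactants, each as the data set optimised it on its own) was 4.4 kcal/mol too low. On the new carbon-carbon bond: the blind forecast of 2.15 Å for C8-C4 at the transition state was 0.15 Å too long, which counts as a hit. On the breaking bond of methane: the forecast of 1.40 Å for C8-H8 was 0.02 Å too long, which counts as a hit. On the look of the saddle point: the blind forecast that the transition state would be central holds: this is a central transition state.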